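Start with the groups at the reacting atoms, as drawn. In `C/[N+:6]([O-:5])=[CH:4]/c1ccc(Cl)cc1`, N6 carries a methyl group and O5, with a positive formal charge on N6 and a negative one on O5; C4 is double-bonded to N6 and carries one hydrogen and a phenyl ring with chlorine para to the point of attachment. In `C/[CH:1]=[CH:9]/[N+](=O)[O-]`, C1 and C9 share a trans double bond; C1 carries a methyl group and one hydrogen, and C9 carries a nitro group and one hydrogen. The product side is the single molecule `C[N:6]1[O:5][C@H:9]([N+](=O)[O-])[C@@H:1](C)[C@H:4]1c1ccc(Cl)cc1`. As drawn, from left to right, this step is a 1,3-dipolar cycloaddition of a nitrone to an alkene.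

The nitrone supplies three atoms in a row, C4, N6 and O5, and the alkene supplies two, C1 and C9. On the product side, C4-C1 is a new bond and O5-C9 is a new bond. C4-N6 drops to a single bond, and C1-C9 drops to a single bond. The formal charges on N6 and O5 are gone, and N6 is a neutral ring nitrogen bonded to its methyl group, C4 and O5. The product is a five-membered ring, an isoxazolidine, with oxygen and nitrogen as neighbours. C9 bears O5 and the nitro group on one carbon. C1, with its methyl group, is bonded to both C4 and C9. C4 bears the chlorophenyl ring. As drawn, C4, C1 and C9 are three stereocentres, each with one hydrogen.

Both levels are run on one set of geometries, from B3LYP-D3(BJ)/def2-SVP; by reaction energy is meant the difference between the separate, relaxed molecules of the two sides; all energies are electronic energies in the gas phase. This step's reaction energy reads -27.1 kcal/mol at B3LYP-D3(BJ)/def2-SVP and -19.3 kcal/mol at B3LYP-D3(BJ)/def2-TZVP: the reaction energy shifts by +7.8 kcal/mol. Over 482 counted steps of this class, the median shift is +7.3 kcal/mol and eight of ten fall between +6.2 kcal/mol and +8.4 kcal/mol; among those counted, this step lies inside that span. Given a further step of the class, the class's rule gives that step's reaction energy at B3LYP-D3(BJ)/def2-TZVP as the one at B3LYP-D3(BJ)/def2-SVP plus 7.3 kcal/mol, give or take 1.1 kcal/mol (how far that span reaches from its median); it is the shift's spread that the margin measures: how near either level comes to the true value is another matter. Applied to this step, the rule turns -27.1 kcal/mol into -19.8 kcal/mol (plus 7.3 kcal/mol), where B3LYP-D3(BJ)/def2-TZVP gives -19.3 kcal/mol, a gap of 0.5 kcal/mol, inside the margin. For steps of this kind the more reliable ωB97M-V/def2-TZVP puts the reaction energy about 12 kcal/mol lower than B3LYP-D3(BJ)/def2-TZVP does, which would make it about -31 kcal/mol for this step.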